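`CCOC(=O)C[C:9]#[CH:8].C[BH:3]C`

Two bonds have to be made, C9-B3 and C8-H3, and one has to be broken, B3-H3, in this step: `CCOC(=O)C[C:9]#[CH:8].C[BH:3]C>>CCOC(=O)C[C:9](=[CH2:8])[B:3](C)C`. As drawn, from left to right, this step is a hydroboration of an alkyne by a free monomeric borane, boron and hydrogen adding to one side over four centres.

The left side holds two separate molecules. The alkyne `[CH:8]#[C:9]CC(=O)OCC` is an ethyl ester whose acid chain ends in a carbon-carbon triple bond, C9-C8. C8 is the terminal alkyne carbon and carries one hydrogen of its own. C9 is the inner alkyne carbon, and it carries no hydrogen; a methylene group links it to the carbonyl carbon of the ester. The borane `C[BH:3]C` is dimethylborane, and its boron atom, B3, carries two methyl groups and H3.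

The right side holds a single molecule, `[CH2:8]=[C:9](CC(=O)OCC)[B:3](C)C`. The hydrogen H3 has left boron and is bonded to C8, which now carries two hydrogens and forms a methylene end. B3 is bonded to C9, the inner carbon, and its bond to H3 is gone. C9-C8 is drawn as a double bond on this side. Boron and the methylene link to the ester both stand on C9, and both hydrogens stand on C8, the other end of that double bond. The product is an alkene with boron bonded directly to one of its carbons, and the ester group is part of the same molecule.

Throughout this class two molecules become one; energies, geometries and harmonic frequencies alike come from B3LYP-D3(BJ)/def2-SVP, gas phase; both reaction energies are taken between the separate, relaxed molecules of the two sides, the reactant side's energy being taken off the product side's; each species counts as an ideal gas at 1 atm, 298.15 K. In electronic energy the reaction energy is -57.4 kcal/mol, in free energy -40.5 kcal/mol: this step's correction comes to +16.9 kcal/mol. +13.1 kcal/mol is the entropy term by itself: two freely moving molecules have become one, which trades translation and rotation for vibration; the remaining +3.8 kcal/mol of the correction comes from zero-point energy and thermal enthalpy. Over all 22,021 computed steps in which two molecules become one, whatever their class, none larger than 28 non-hydrogen atoms, the corrections centre on a median of +18.1 kcal/mol, with four in five between +16.1 kcal/mol and +19.7 kcal/mol; without a class to go by, the estimate is the electronic reaction energy plus 18.1 kcal/mol, give or take 2.0 kcal/mol. The margin is too narrow for some kinds of joining, though, whose correction is only about 15 kcal/mol. In this one class 104 steps are counted: median correction +15.4 kcal/mol, four fifths of them between +13.8 kcal/mol and +16.6 kcal/mol; this step's own correction lies over that range. With the class known, add 15.4 kcal/mol to a further step's electronic reaction energy to get the one in free energy, with a margin of 1.6 kcal/mol, as far as that range reaches from the median; a margin here is on the correction alone, not on the reaction energy's own accuracy. Here the rule by the count of molecules yields -39.3 kcal/mol and the calculation -40.5 kcal/mol: a gap of 1.2 kcal/mol, inside that rule's margin of 2.0 kcal/mol. Worked with the class's median, -57.4 kcal/mol plus 15.4 kcal/mol comes to -42.0 kcal/mol, 1.5 kcal/mol from the computed -40.5 kcal/mol, inside the class's margin of 1.6 kcal/mol; on this step the rule by the count of molecules is the closer of the two; a step beyond the end of the class's range that lies nearer the median can still lie inside the class's margin, which is that range's longer side.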